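`CC(C)[C:9](C)=[C:6]=O.C1CC1[CH:5]=[O:7]`

Let us start with what is on the board. C9, the end carbon of the ketene, carries a methyl group and an isopropyl group, and its neighbour C6 bears the ketene oxygen. C5 is the carbonyl carbon of the other molecule, with a cyclopropyl group on it and O7 double-bonded to it. We write the step out: `CC(C)[C:9](C)=[C:6]=O.C1CC1[CH:5]=[O:7]>>CC(C)[C@@:9]1(C)[C:6](=O)[O:7][C@H:5]1C1CC1`. As drawn, from left to right, this step is a [2+2] cycloaddition of a ketene with a carbonyl compound to a beta-lactone. We see that C9-C5 forms and C6-O7 forms, while C9-C6 drops to a single bond and C5-O7 drops to a single bond. The product carries a four-membered ring.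

How high should the climb be? The forecaster reasoned that the methyl and isopropyl groups should make closure at C9 more costly. It reasoned that neither partner should bring an activating acid or a strongly polarising group. The forecaster expected the barrier of an uncatalysed thermal addition. The forecaster reasoned that trading two pi bonds for two sigma bonds should release energy. It reasoned that the four-membered ring and a supposed loss of cumulene stabilisation should temper that gain, but it was mistaken about the cumulene: a ketene is a high-energy group, and turning it into an ester is favourable.

Before any energy goes on the board, we fix our convention: energies are given in electronic energy at ωB97M-V/def2-TZVP//B3LYP-D3(BJ)/def2-SVP in the gas phase, unless something else is named, and a barrier is counted from the separated molecules. For this step the calculation finds a barrier in electronic energy above the separated molecules at ωB97M-V/def2-TZVP//B3LYP-D3(BJ)/def2-SVP in the gas phase that comes to 26.8 kcal/mol. The blind forecast of 30.0 kcal/mol for the barrier in electronic energy above the separated molecules at ωB97M-V/def2-TZVP//B3LYP-D3(BJ)/def2-SVP in the gas phase was 3.2 kcal/mol too high.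

Now we walk through the kinds of energy. Zero-point energy is the vibrational energy that a molecule retains even in its lowest vibrational state. Next on the board goes a barrier in electronic energy with zero-point energy above the separated molecules at ωB97M-V/def2-TZVP//B3LYP-D3(BJ)/def2-SVP in the gas phase that comes to 28.0 kcal/mol. Beside it we write a barrier in enthalpy above the separated molecules at ωB97M-V/def2-TZVP//B3LYP-D3(BJ)/def2-SVP in the gas phase that comes to 27.3 kcal/mol. Then comes a barrier in free energy (harmonic, 1 atm) above the separated molecules at ωB97M-V/def2-TZVP//B3LYP-D3(BJ)/def2-SVP in the gas phase that comes to 41.2 kcal/mol. Let us now turn to the low modes. Here we have a barrier in free energy (low modes after Grimme, 1 atm) above the separated molecules at ωB97M-V/def2-TZVP//B3LYP-D3(BJ)/def2-SVP in the gas phase that comes to 41.7 kcal/mol. The standard state is the last thing we change. We write down a barrier in free energy (harmonic, 1 M) above the separated molecules at ωB97M-V/def2-TZVP//B3LYP-D3(BJ)/def2-SVP in the gas phase that comes to 39.3 kcal/mol. The final entry in this column is a barrier in free energy (low modes after Grimme, 1 M) above the separated molecules at ωB97M-V/def2-TZVP//B3LYP-D3(BJ)/def2-SVP in the gas phase that comes to 39.8 kcal/mol.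

Next we keep the geometries and swap the method. With the saddle point and the minima on both sides kept as optimised at B3LYP-D3(BJ)/def2-SVP, the barrier in electronic energy above the separated molecules in the gas phase comes to 22.0 kcal/mol at B3LYP-D3(BJ)/def2-SVP, 21.4 kcal/mol at B3LYP-D3(BJ)/6-31G(d), 19.8 kcal/mol at PBE0-D3(BJ)/def2-SVP, 25.4 kcal/mol at ωB97X-D/def2-SVP and 26.8 kcal/mol at ωB97M-V/def2-TZVP. Set against B3LYP-D3(BJ)/def2-SVP, B3LYP-D3(BJ)/6-31G(d)//B3LYP-D3(BJ)/def2-SVP moves the barrier, counted from the separated molecules, by 0.6 kcal/mol, which counts as about the same, both in electronic energy in the gas phase. Set against B3LYP-D3(BJ)/def2-SVP, PBE0-D3(BJ)/def2-SVP//B3LYP-D3(BJ)/def2-SVP lowers the barrier, counted from the separated molecules, by 2.2 kcal/mol, both in electronic energy in the gas phase. Set against B3LYP-D3(BJ)/def2-SVP, ωB97X-D/def2-SVP//B3LYP-D3(BJ)/def2-SVP raises the barrier, counted from the separated molecules, by 3.4 kcal/mol, both in electronic energy in the gas phase.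

That leaves the far end of the step, the lactone itself. The calculation arrives at a reaction energy in electronic energy between the separate, relaxed molecules of the two sides at ωB97M-V/def2-TZVP//B3LYP-D3(BJ)/def2-SVP in the gas phase that comes to -32.9 kcal/mol. The blind forecast of -24.0 kcal/mol for the reaction energy in electronic energy between the separate, relaxed molecules of the two sides at ωB97M-V/def2-TZVP//B3LYP-D3(BJ)/def2-SVP in the gas phase was 8.9 kcal/mol too high. Along the path itself we read a reaction energy in electronic energy between the minima at the two ends of the path at ωB97M-V/def2-TZVP//B3LYP-D3(BJ)/def2-SVP in the gas phase that comes to -28.6 kcal/mol. The same pair of end points also carries a reaction energy in electronic energy between the minima at the two ends of the path at B3LYP-D3(BJ)/def2-SVP in the gas phase that comes to -24.7 kcal/mol.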